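In `CC[N-:8]/[N+:9](C)=[N:4]/C.C1C[CH:2]=[CH:7]O1>>CC[N:8]1[N:9](C)[N:4](C)[C@@H:2]2CCO[C@H:7]12` we have two bonds to make, N4-C2 and N8-C7. Let us read the structures slowly. On the left, N8 carries the ethyl group and a formal negative charge, N9 carries a methyl group and a formal positive charge, and N4 carries the other methyl group and a double bond to N9. The other molecule is a ring of five atoms, in which C2 and C7 are joined by the double bond and C7 is the carbon attached to the ring oxygen. Nothing is drawn as breaking outright: N4-N9 drops to a single bond, and C2-C7 drops to a single bond. On the right the formal charges are gone, and N8, N9, N4, C2 and C7 make up a new ring of five atoms, fused to the oxygen ring at C2-C7.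

As drawn, from left to right, this step is a 1,3-dipolar cycloaddition of an azimine to an alkene.

The saddle point and the minima on both sides were optimised at B3LYP-D3(BJ)/def2-SVP, and every other level we bring in is a single point on those geometries. At that saddle point the reacting atoms form a ring of five atoms, and its shape is exo. Two questions are open. How high does the saddle point stand above the separated molecules at the geometry's own level? And what does each other level give for those same structures?

One convention for the board: what follows is electronic energy at B3LYP-D3(BJ)/def2-SVP in the gas phase, with each barrier counted from the separated molecules, wherever nothing else is named.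

We take the shifts before the barriers, and we stay at the start with the basis set of the geometry. With B3LYP-D3(BJ)/def2-SVP as the reference, PBE0-D3(BJ)/def2-SVP//B3LYP-D3(BJ)/def2-SVP moves the barrier, counted from the separated molecules, by no more than 0.3 kcal/mol, in electronic energy in the gas phase: the two values count as about the same. The next level carries another name in both its method and its basis set. With B3LYP-D3(BJ)/def2-SVP as the reference, ωB97M-V/def2-TZVP//B3LYP-D3(BJ)/def2-SVP gives a barrier, counted from the separated molecules, that is 6.7 kcal/mol higher, in electronic energy in the gas phase. The remaining level also carries another name in both. With B3LYP-D3(BJ)/def2-SVP as the reference, ωB97X-D/6-311+G(d,p)//B3LYP-D3(BJ)/def2-SVP gives a barrier, counted from the separated molecules, that is 6.0 kcal/mol higher, in electronic energy in the gas phase.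

Now the barriers themselves, in the same order. The geometry's own level carries a 13.7 kcal/mol barrier above the separated molecules, in electronic energy at B3LYP-D3(BJ)/def2-SVP in the gas phase. We write beside it a 13.4 kcal/mol barrier above the separated molecules, in electronic energy at PBE0-D3(BJ)/def2-SVP//B3LYP-D3(BJ)/def2-SVP in the gas phase. The next entry on the board is a 20.4 kcal/mol barrier above the separated molecules, in electronic energy at ωB97M-V/def2-TZVP//B3LYP-D3(BJ)/def2-SVP in the gas phase. The final entry is a 19.7 kcal/mol barrier above the separated molecules, in electronic energy at ωB97X-D/6-311+G(d,p)//B3LYP-D3(BJ)/def2-SVP in the gas phase.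

What about the two ends of the path, `CC[N-]/[N+](C)=N/C` with `C1=COCC1` on one side and `CCN1[C@H]2OCC[C@H]2N(C)N1C` on the other? The geometry's own level gives a reaction energy of -36.1 kcal/mol between the separate, relaxed molecules of the two sides, in electronic energy at B3LYP-D3(BJ)/def2-SVP in the gas phase. In the same order of levels, we then write a reaction energy of -43.2 kcal/mol between the separate, relaxed molecules of the two sides, in electronic energy at PBE0-D3(BJ)/def2-SVP//B3LYP-D3(BJ)/def2-SVP in the gas phase. Next to it stands a reaction energy of -38.8 kcal/mol between the separate, relaxed molecules of the two sides, in electronic energy at ωB97M-V/def2-TZVP//B3LYP-D3(BJ)/def2-SVP in the gas phase. The board closes with a reaction energy of -39.0 kcal/mol between the separate, relaxed molecules of the two sides, in electronic energy at ωB97X-D/6-311+G(d,p)//B3LYP-D3(BJ)/def2-SVP in the gas phase.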